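We put the reaction on the board: `CC[C:5](C)=[N+:6]=[N-:1].C/[CH:2]=[CH:8]\CC#N>>CC[C@@:5]1(C)[N:6]=[N:1][C@H:8](CC#N)[C@@H:2]1C`. The forecaster thought of C5 before anything else. It reasoned that the ethyl and methyl groups on that carbon would raise the filled frontier orbital and would make C5 the nucleophilic end.

As drawn, from left to right, this step is a 1,3-dipolar cycloaddition of a diazo compound to an alkene. Partner A is `CC[C:5](C)=[N+:6]=[N-:1]`, which bears N1, C5 and N6, and partner B is `C/[CH:2]=[CH:8]\CC#N`, which bears C2 and C8.

Let us read the drawing slowly. C5 carries an ethyl and a methyl group, N6 stands between C5 and N1, and N1 is the terminal nitrogen. In partner B, C2 bears a methyl group and C8 bears a cyanomethyl group, and the two groups are cis across the double bond. The new ring holds five atoms: C5, N6, N1, C8 and C2. Two bonds form, C5-C2 and N1-C8, while C5-N6 drops to a single bond and C2-C8 drops to a single bond.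

The forecaster judged that the cyano group would pull only weakly from one saturated carbon away. It reasoned that the main interaction should run from partner A into partner B. That would put C5-C2 ahead of N1-C8 in the forecaster's view. Next the forecaster thought about the substituents. It expected C5 and C2 to stay somewhat apart, with two alkyl groups on one and a methyl group on the other. It expected the nitrogen end to lag further, flanked by the cyanomethyl group on C8. For the barrier, the forecaster reasoned that substituents on the reacting atoms of both partners would push the climb upward. It argued that the cis groups would add to the cost as the ring closes, and it argued that a double bond with no activating acceptor on it would do the same. The forecaster reasoned that trading two pi bonds for two sigma bonds would release much energy. It concluded that the transition state should sit on the reactant side and that it should be early, with long forming bonds.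

Now we open the calculation. Along the path the bonds change in one stage.

We go to the transition state and measure the bond between the two carbons. The optimised structure has a C5-C2 distance of 2.26 Å at the transition state, and the forecast of 2.30 Å for C5-C2 is 0.04 Å longer than the calculated value and counts as a hit. Across the ring the terminal nitrogen meets its carbon, and the calculation shows an N1-C8 distance of 2.27 Å, and the forecast of 2.45 Å for N1-C8 is 0.18 Å longer than the calculated value.

Lengths are one ruler, and bond orders are another. Bond orders are Wiberg bond orders in the IAO basis, at B3LYP-D3(BJ)/def2-SVP. The two bonds drawn double in the reactants and single in the product stand at a C5-N6 bond order of 1.24 at the transition state and a C2-C8 bond order of 1.55, and the nitrogen pair stands at an N6-N1 bond order of 2.26. For the two forming bonds, the bond order of C5-C2 at the transition state, 0.35, and that of N1-C8, 0.30, are about the same. How far along the way does that put them? C5-C2 has covered 36% of the way to its product bond order at the transition state, and N1-C8 has covered 30% of the way to its product bond order. On average the two forming bonds stand at 33% of their change in bond order, and the blind forecast that the transition state would be early holds: this is an early transition state. The closed ring has a C5-C2 distance of 1.56 Å at the product end of the path and an N1-C8 distance of 1.49 Å.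

Now we need energies on the board, and we fix the convention. Unless something else is named, barriers are counted from the separated molecules and given in electronic energy, in the gas phase, at ωB97X-D/def2-TZVP//B3LYP-D3(BJ)/def2-SVP. The step as a whole comes out with a reaction energy that comes to -39.7 kcal/mol in electronic energy between the separate, relaxed molecules of the two sides at ωB97X-D/def2-TZVP//B3LYP-D3(BJ)/def2-SVP in the gas phase.

What does it cost to bend each partner into shape for the meeting? The electronic distortion energy of partner B at B3LYP-D3(BJ)/def2-SVP in the gas phase, 9.7 kcal/mol, is smaller than that of partner A, 18.1 kcal/mol. In return the partners meet with an electronic interaction energy of -20.7 kcal/mol between the two distorted partners at the transition state at B3LYP-D3(BJ)/def2-SVP in the gas phase. We write the three terms in a column. The 18.1 kcal/mol of electronic energy to distort partner A, the 9.7 kcal/mol of electronic energy to distort partner B and the electronic interaction energy of -20.7 kcal/mol between them add up to the barrier of 7.1 kcal/mol in electronic energy above the separated molecules at B3LYP-D3(BJ)/def2-SVP in the gas phase.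

We sketch the frontier orbitals beside that column. The gap from the HOMO of partner B to the LUMO of partner A at B3LYP-D3(BJ)/def2-SVP, 6.4 eV, is larger than the gap from the HOMO of partner A to the LUMO of partner B at B3LYP-D3(BJ)/def2-SVP, 5.2 eV.

Then we wrap the reacting pair in a continuum and look at the climb again. The barrier, counted from the separated molecules, rises by 2.0 kcal/mol on the way from the gas phase into the SMD (solvation model based on density) continuum model of toluene, at B3LYP-D3(BJ)/def2-SVP, in electronic energy. The barrier, counted from the separated molecules, rises by 2.6 kcal/mol on the way from the gas phase into the SMD (solvation model based on density) continuum model of acetonitrile, at B3LYP-D3(BJ)/def2-SVP, in electronic energy.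

Last comes the height of the climb across the methods we tried. The barrier in electronic energy above the separated molecules in the gas phase, always with the saddle point and the minima on both sides as optimised at B3LYP-D3(BJ)/def2-SVP, comes to 7.1 kcal/mol at B3LYP-D3(BJ)/def2-SVP, 17.6 kcal/mol at B3LYP/6-31G(d), 10.5 kcal/mol at B3LYP-D3(BJ)/def2-TZVP, 9.6 kcal/mol at PBE0-D3(BJ)/def2-TZVP and 13.2 kcal/mol at ωB97X-D/def2-TZVP. The blind forecast of 21.0 kcal/mol for the barrier in electronic energy above the separated molecules at ωB97X-D/def2-TZVP//B3LYP-D3(BJ)/def2-SVP in the gas phase lies 7.8 kcal/mol over the calculated value.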